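On the reactant side, `C[C:9](=[O:5])[O:8][C@@H:4]([CH3:1])c1ccccc1F`, C4 carries a hydrogen, the methyl carbon C1, the ester oxygen O8 and a benzene ring with fluorine at the ortho position. C1 carries H1 and two further hydrogens. C9, the carbonyl carbon of the acetate group, carries a methyl group, the doubly bonded O5 and the singly bonded O8.

The whole step as drawn is `C[C:9](=[O:5])[O:8][C@H:4](c1ccccc1F)[CH3:1]>>C[C:9]([OH:5])=[O:8].Fc1ccccc1[CH:4]=[CH2:1]`.

As drawn, from left to right, this step is an ester pyrolysis (syn elimination of an acid from a carboxylic or carbonic ester).

What stands on each side? The left side holds one molecule, the acetate ester of a fluorinated benzene ring's ethyl side chain. The right side holds two molecules: acetic acid and ortho-fluorostyrene.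

Which bonds are gone, and which are new? Two bonds break: H1-C1 in the methyl group and C4-O8 between the side chain and the ester oxygen. One bond forms: H1-O5, as H1 passes from C1 to the carbonyl oxygen.

What becomes of the remaining links? C1-C4 rises to a double bond, the vinyl group of the styrene. O8-C9 rises to a double bond, and C9-O5 drops to a single bond, with O5 now the hydroxyl oxygen of the acid.

What of the stereocentre? C4 is drawn with a defined configuration in the ester, and the alkene carbon C4 has none.

The geometries come from B3LYP-D3(BJ)/def2-SVP and stay the same at both levels; electronic energies in the gas phase are used throughout; reaction energies are differences between the separate, relaxed molecules of the two sides.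

This step's reaction energy is 14.6 kcal/mol at B3LYP/def2-SVP and 19.5 kcal/mol at B3LYP-D3(BJ)/def2-SVP: the reaction energy shifts by +4.9 kcal/mol.

Among the 220 steps counted for this class, shifts run from +3.9 kcal/mol to +6.5 kcal/mol in eight cases of ten, with a median of +4.8 kcal/mol; among those counted, this step lies inside that span.

With a further step of this class in hand, add 4.8 kcal/mol to its reaction energy at B3LYP/def2-SVP to estimate the one at B3LYP-D3(BJ)/def2-SVP, give or take 1.7 kcal/mol, that span's farthest reach from its median; it is the shift's spread that the margin measures: how near either level comes to the true value is another matter.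

This step by the rule: 14.6 kcal/mol plus 4.8 kcal/mol comes to 19.4 kcal/mol; at B3LYP-D3(BJ)/def2-SVP the calculation gives 19.5 kcal/mol, 0.1 kcal/mol away, inside the margin.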